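Student: In the ring `O=C1CC=CCN1`, what happens along the path when a hydrogen moves from a ring carbon to the carbonyl oxygen?

Tutor: Let us begin at the reactant end, with every bond still as drawn. The labelled structure is `C1=[CH:6]C[C:3](=[O:7])NC1`. It is a six-membered ring that holds one nitrogen. C3 is the carbonyl carbon. It carries O7 by a double bond, and its ring neighbours are the nitrogen on one side and a methylene carbon on the other. That methylene carbon is joined in turn to C6, one end of the ring's carbon-carbon double bond, and C6 carries H6.

The product is `C1=[C-:6]C[C+:3]([OH:7])NC1`. Here the former H6 sits on O7, C6 is drawn with a negative formal charge and C3 with a positive one. Reading one drawing against the other gives the list of changes. C6-H6 breaks. O7-H6 forms. O7-C3 drops to a single bond. Now count the atoms that take part: H6, C6, the methylene carbon, C3 and O7. The reacting atoms therefore form a ring of five atoms at the transition state.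

That leaves several things open, and the drawings cannot settle them. How high is the energy along the way? Where on the path does the top lie? Does H6 leave C6 and reach O7 in one motion, or does one bond change and then the other?

Two conventions come ahead of any number. For the energies, the level is B3LYP-D3(BJ)/def2-SVP in the gas phase and the energies are given in electronic energy, unless something else is named; a barrier is counted from the minimum at the reactant end of the path. For the bonds, the charges are IAO charges and the bond orders are of Wiberg's kind, in the IAO basis.

Now we walk the path. Near its start, look at H6 and ask how it stands between its two partners, the carbon that holds it and the oxygen that will take it. The calculation finds that at 4% of the stretch of the path in which the bonds change the electronic energy at B3LYP-D3(BJ)/def2-SVP in the gas phase is 73.8 kcal/mol above the minimum at the reactant end of the path, with O7-H6 at 1.77 Å (bond order 0.06), C6-H6 at 1.14 Å (0.88).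

Next, look for the top of the path. The calculation finds that the transition state comes at 30% of the stretch of the path in which the bonds change. The climb to it comes out as a 105.3 kcal/mol barrier in electronic energy above the minimum at the reactant end of the path at B3LYP-D3(BJ)/def2-SVP in the gas phase. On the same geometries the second method gives a 103.8 kcal/mol barrier in electronic energy above the minimum at the reactant end of the path at ωB97M-V/def2-TZVP//B3LYP-D3(BJ)/def2-SVP in the gas phase.

What does H6 look like at that very place, caught between carbon and oxygen? The calculation finds that at 30% of the stretch of the path in which the bonds change the electronic energy at B3LYP-D3(BJ)/def2-SVP in the gas phase is 105.3 kcal/mol above the minimum at the reactant end of the path, with O7-H6 at 1.21 Å (bond order 0.48), C6-H6 at 1.57 Å (0.42).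

Your question about the sequence of the two bonds to H6 can be taken up now. As the calculation has it, along the path O7-H6 and C6-H6 change together. The course of the whole path is also settled: the path has a single stage.

What remains is the product end. Look at the same two distances once again, and at the energy of the structure with its two formal charges, one on C6 and one on C3. The calculation finds that at 96% of the stretch of the path in which the bonds change the electronic energy at B3LYP-D3(BJ)/def2-SVP in the gas phase is 94.4 kcal/mol above the minimum at the reactant end of the path, with O7-H6 at 0.99 Å (bond order 0.79), C6-H6 at 2.40 Å (0.06).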